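`CC(C)[CH2:1][C@@H:6](C)[N+:3](C)(C)[O-:7]`

Which groups sit on the reacting atoms? N3 bears two methyl groups and O7, with a formal positive charge on N3 and a formal negative charge on O7. C6 bears N3, one methyl group and one hydrogen. Next to it stands C1, a methylene carbon that carries the isopropyl group and H1.

What changes? The step as drawn is `CC(C)[CH2:1][C@@H:6](C)[N+:3](C)(C)[O-:7]>>CC(C)/[CH:1]=[CH:6]\C.C[N:3](C)[OH:7]`. The step drawn here, read from left to right, is a Cope elimination. H1 passes from C1 to O7: H1-C1 breaks and H1-O7 forms. C6-N3 breaks as well, and C1-C6 rises to a double bond. The alkene that leaves has its isopropyl group and its methyl group cis across the double bond, and the other product is a neutral hydroxylamine.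

What should the step cost, and what should it pay back? The forecaster reasoned that a carbon-hydrogen bond and a carbon-nitrogen bond would both have to be largely broken in the one move. It reasoned that the basic oxygen would assist strongly. The forecaster expected the cis arrangement to add to the barrier. The forecaster argued that relief of the separated charges would pull the whole step downhill. It expected the cis alkene to give part of that relief back.

How high is the saddle point? Energies are given in electronic energy at ωB97M-V/def2-TZVP//B3LYP-D3(BJ)/def2-SVP in the gas phase, unless something else is named, and a barrier is counted from the reactant at its lowest located minimum. The calculation gives a 28.0 kcal/mol barrier in electronic energy above the reactant at its lowest located minimum at ωB97M-V/def2-TZVP//B3LYP-D3(BJ)/def2-SVP in the gas phase. The blind forecast of 30.0 kcal/mol for the barrier in electronic energy above the reactant at its lowest located minimum at ωB97M-V/def2-TZVP//B3LYP-D3(BJ)/def2-SVP in the gas phase was 2.0 kcal/mol too high, which counts as a hit.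

What becomes of that figure as other terms enter? Zero-point energy is the vibrational energy that a molecule keeps even at its lowest vibrational level. With that term in place, the climb stands at a 23.8 kcal/mol barrier in electronic energy with zero-point energy above the reactant at its lowest located minimum at ωB97M-V/def2-TZVP//B3LYP-D3(BJ)/def2-SVP in the gas phase. One kind further comes a 23.8 kcal/mol barrier in enthalpy above the reactant at its lowest located minimum at ωB97M-V/def2-TZVP//B3LYP-D3(BJ)/def2-SVP in the gas phase. Then comes a 24.1 kcal/mol barrier in free energy (harmonic, 1 atm) above the reactant at its lowest located minimum at ωB97M-V/def2-TZVP//B3LYP-D3(BJ)/def2-SVP in the gas phase. The treatment of the low modes brings a 23.9 kcal/mol barrier in free energy (low modes after Grimme, 1 atm) above the reactant at its lowest located minimum at ωB97M-V/def2-TZVP//B3LYP-D3(BJ)/def2-SVP in the gas phase. The standard state comes last, with a 24.1 kcal/mol barrier in free energy (harmonic, 1 M) above the reactant at its lowest located minimum at ωB97M-V/def2-TZVP//B3LYP-D3(BJ)/def2-SVP in the gas phase and a 23.9 kcal/mol barrier in free energy (low modes after Grimme, 1 M) above the reactant at its lowest located minimum at ωB97M-V/def2-TZVP//B3LYP-D3(BJ)/def2-SVP in the gas phase. Seen as a shift, going from electronic energy to free energy (harmonic, 1 M) at B3LYP-D3(BJ)/def2-SVP in the gas phase lowers the barrier, counted from the reactant at its lowest located minimum, by 3.9 kcal/mol.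

What happens when the method changes and the geometries stay? The barrier in electronic energy above the reactant at its lowest located minimum in the gas phase, always with the saddle point and the minima on both sides as optimised at B3LYP-D3(BJ)/def2-SVP, comes to 17.9 kcal/mol at B3LYP-D3(BJ)/def2-SVP, 28.6 kcal/mol at M06-2X/6-311+G(d,p), 22.7 kcal/mol at ωB97X-D/def2-SVP and 28.0 kcal/mol at ωB97M-V/def2-TZVP. Taken as a shift, in electronic energy in the gas phase, the change from B3LYP-D3(BJ)/def2-SVP to M06-2X/6-311+G(d,p)//B3LYP-D3(BJ)/def2-SVP raises the barrier, counted from the reactant at its lowest located minimum, by 10.7 kcal/mol. In the same way, in electronic energy in the gas phase, the change from B3LYP-D3(BJ)/def2-SVP to ωB97X-D/def2-SVP//B3LYP-D3(BJ)/def2-SVP raises the barrier, counted from the reactant at its lowest located minimum, by 4.8 kcal/mol.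

What does a surrounding continuum do to the barrier? Going from the gas phase to a conductor-like polarizable continuum model of acetonitrile at B3LYP-D3(BJ)/def2-SVP, in electronic energy, raises the barrier, counted from the reactant at its lowest located minimum, by 5.4 kcal/mol, and going from the gas phase to the SMD (solvation model based on density) continuum model of acetonitrile at B3LYP-D3(BJ)/def2-SVP, in electronic energy, raises the barrier, counted from the reactant at its lowest located minimum, by 3.9 kcal/mol. Next, going from the gas phase to a conductor-like polarizable continuum model of toluene at B3LYP-D3(BJ)/def2-SVP, in electronic energy, raises the barrier, counted from the reactant at its lowest located minimum, by 2.9 kcal/mol, and going from the gas phase to the SMD (solvation model based on density) continuum model of toluene at B3LYP-D3(BJ)/def2-SVP, in electronic energy, raises the barrier, counted from the reactant at its lowest located minimum, by 1.5 kcal/mol.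

Where does the step lead? The path ends at a reaction energy of -3.9 kcal/mol in electronic energy between the minima at the two ends of the path at ωB97M-V/def2-TZVP//B3LYP-D3(BJ)/def2-SVP in the gas phase. Beside it stands a reaction energy of -7.4 kcal/mol in electronic energy between the minima at the two ends of the path at B3LYP-D3(BJ)/def2-SVP in the gas phase. The last figure is a reaction energy of 6.0 kcal/mol in electronic energy between the separate, relaxed molecules of the two sides at ωB97M-V/def2-TZVP//B3LYP-D3(BJ)/def2-SVP in the gas phase. The blind forecast of -9.0 kcal/mol for the reaction energy in electronic energy between the separate, relaxed molecules of the two sides at ωB97M-V/def2-TZVP//B3LYP-D3(BJ)/def2-SVP in the gas phase was 15.0 kcal/mol too low.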